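Picture yourself with nothing but the drawn structures. On seeing them, the forecaster thought at once of a four-membered arrangement of atoms with poor orbital overlap. Let me set the case out for you before we go on with that reasoning.

The reactant is `COC[C@H:5](O)[CH3:9]`, and the whole step reads `COC[C@H:5](O)[CH3:9]>>COC[C:5](O)=[CH2:9].[H][H]`. What has to change? C5 is the carbon that bears the hydroxyl group, and H5 is the hydrogen on it. C9 is the neighbouring methyl carbon, and H9 is one of its hydrogens. C5-H5 breaks. C9-H9 breaks. H5-H9 forms, which gives dihydrogen. C5-C9 rises to a double bond, and the organic product is `C=C(O)COC`. The four named atoms make up a ring of four at the saddle point. The methoxymethyl arm is drawn alike on both sides.

Now back to the forecaster. The forecaster reasoned that two strong bonds from carbon to hydrogen are given up while only the bond between the two hydrogens and the new pi bond are being built, so the barrier should be very high. It reasoned that the hydroxyl oxygen could feed lone-pair density toward C5 as H5 departs with some hydride character, and it thought that this should soften the barrier only slightly. The methoxymethyl arm was thought to be mostly a spectator.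

How would the saddle point look? The forecaster expected it to be late, with both breaking bonds much stretched. Which of the two would be stretched further? The forecaster argued that the hydroxyl group should stabilise the partly vacated C5, so H5 could hang back. It therefore expected C5-H5 to be the less stretched of the two. The forecaster pictured H9 as having to reach across the ring toward H5, and it expected C9-H9 to be the more extended bond.

That is the forecast. Next you need to know what kind of numbers you are about to hear.

The energies at B97-D3/def2-mSVP are electronic energies with zero-point energy in the gas phase, each side as the set optimised it, the molecules of a side together as one complex: the energies and the saddle point come from the data set of Grambow, Pattanaik and Green, which checked that the motion of the imaginary mode fits the bonds that change and reports no path followed down from the saddle point. Ours, at B3LYP-D3(BJ)/def2-SVP on the set's geometries, are the bond orders (Wiberg, IAO basis), the IAO charges and any energy named at that level.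

Begin with the geometry. In the reactant the calculation gives C5-H5 at 1.11 Å in the reactant and C9-H9 at 1.10 Å. At the saddle point it gives 1.17 Å for H5-H9 and 1.75 Å for C5-H5 and 1.46 Å for C9-H9 at the transition state. For the new bond you can set beside this H5-H9 at 0.75 Å in the products' complex. The vibrational analysis at the saddle point gives a single imaginary frequency of 2329i cm-1.

How do the two breaking bonds compare? On their lengths: C9-H9 at the transition state, 1.46 Å, is shorter than C5-H5, 1.75 Å. On their bond orders: the bond order of C9-H9 at the transition state, 0.30, is larger than that of C5-H5, 0.23.

How far has each bond come? On the two breaking bonds: C5-H5 stands at 75% of its change in bond order at the transition state, and C9-H9 stands at 69% of its change in bond order. On the forming bond: H5-H9 stands at 24% of its change in bond order. On all three: on average the three forming and breaking bonds stand at 56% of their change in bond order. The bond between the two carbons shows a C5-C9 bond order of 1.13, and the calculation gives a synchronicity of 0.71 at the transition state.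

Where does the charge sit? For the hydrogen on the carbinol carbon the calculation gives a charge of 0.11 e on H5 in the reactant and a charge of -0.29 e on H5 at the transition state. Its carbon carries a charge of 0.35 e on C5, and the other hydrogen carries a charge of 0.24 e on H9.

Now the energies. The calculation gives a 98.5 kcal/mol barrier above the reactant. For the step as a whole it gives a reaction energy of 21.4 kcal/mol. For the way back it gives a 77.0 kcal/mol reverse barrier above the products' complex.

That leaves the verdicts, item by item. On the height: the blind forecast of 108.0 kcal/mol for the barrier lies 9.5 kcal/mol over the calculated value. On the bond at the carbinol carbon: the blind forecast of 1.45 Å for C5-H5 at the transition state is 0.30 Å shorter than the calculated value. On the bond at the methyl carbon: the forecast of 1.65 Å for C9-H9 is 0.19 Å longer than the calculated value. On the position of the saddle point: the blind forecast that the transition state would be late does not hold: this is a central transition state.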